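`c1(cccc(COc2nn(C)cc2C(=O)[N:5](CC)[CH2:7]CC)c1)C.O=C1[N:3](C(c2ccccc21)=O)[O:9]`

The bond to make is H7-O9 and the bond to break is C7-H7, in this reaction: `c1(cccc(COc2nn(C)cc2C(=O)[N:5](CC)[CH2:7]CC)c1)C.O=C1[N:3](C(c2ccccc21)=O)[O:9]>>c1n(C)nc(c1C([N:5]([CH:7]CC)CC)=O)OCc1cc(C)ccc1.c1ccc2c(C([N:3]([OH:9])C2=O)=O)c1`. This is a hydrogen atom transfer to the phthalimide N-oxyl radical.

Read the substrate around C7. This carbon is bonded to N5, and it carries H7, one further hydrogen and an ethyl chain. N5 is an amide nitrogen: besides C7 it bears an ethyl group and the carbonyl that joins it to a five-membered ring with two adjacent nitrogens, one of them methylated. That ring also carries an oxygen, linked through a methylene to a methyl-substituted benzene ring. On the other partner, O9 sits on N3, and N3 stands between the two carbonyl groups of a five-membered ring fused to a benzene ring. In the products, O9 carries the former H7, and C7 has one hydrogen and an open valence.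

What is open can be put as questions. Where does H7 stand between C7 and O9 at the saddle? Does C7-N5 change length, with N5 right beside the carbon that gives up its hydrogen? Does N3-O9 change too, beside the oxygen that receives it? How high does the barrier lie, and where do the products lie?

Take H7 itself. The substrate has C7-H7 of length 1.10 Å at the path's reactant end. The saddle point shows lengths of 1.28 Å for H7-O9 and 1.28 Å for C7-H7. On the other side, the phthalimide product has H7-O9 of length 0.99 Å at the end of the path.

Now the neighbouring bonds. On the substrate side, the calculation returns C7-N5 at 1.47 Å at the reactant end of the path, C7-N5 at 1.41 Å in the transition structure and C7-N5 at 1.38 Å at the end of the path. On the phthalimide side, the optimised structures have N3-O9 of length 1.25 Å at the reactant end, N3-O9 at 1.32 Å at the saddle and N3-O9 at 1.36 Å at the path's product end.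

Next comes the energy: the scale is gas-phase electronic energy, from the partners' complex. The neural network potential OrbMol v2 produced the energies and geometries. The potential aims to copy ωB97M-V with def2-TZVPD. Electronic energies were corrected by a small network trained on related steps at the potential's target DFT level. Moving H7 from C7 to O9 carries a barrier of 17.6 kcal/mol. And the products? The step as a whole has a reaction energy of 1.9 kcal/mol from the first minimum to the last, where the products stay together as one complex. The barrier starts from a single arrangement and conformer of the partners, and a lower one may exist. The electronic energies contain no zero-point energy, and a hydrogen moves in this step. A hydrogen bond that is not drawn joins the former H7 to a carbonyl oxygen (two bonds from N5) at the end.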